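`[N-:5]=[N+:6]=[O:8].COC(=O)[C:7](NC(C)=O)=[CH2:3]`

We have two bonds to make on this board, O8-C3 and N5-C7, and the reaction we are drawing them in is `[N-:5]=[N+:6]=[O:8].COC(=O)[C:7](NC(C)=O)=[CH2:3]>>COC(=O)[C@:7]1(NC(C)=O)[N:5]=[N:6][O:8][CH2:3]1`. The step drawn here, read from left to right, is a 1,3-dipolar cycloaddition of nitrous oxide to an alkene. We write the two partners on the left of the board and the ring on the right. Let us take the partners one at a time. In `[N-:5]=[N+:6]=[O:8]` N6 stands between N5 and O8, with a formal positive charge on N6 and a formal negative charge on N5. In `COC(=O)[C:7](NC(C)=O)=[CH2:3]` C3 is a methylene end, double-bonded to C7, and C7 carries the ester group and the nitrogen of the amide group.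

Now we read the drawing across the arrow. O8 takes C3 as a new neighbour, and N5 takes C7. O8-N6 drops to a single bond. C3-C7 drops to a single bond. At N6 the drawing shows two neighbours on both sides of the arrow, N5 and O8. The formal charges are gone on the right-hand side. The product has a ring of five atoms. Going round it we meet C7, N5, N6, O8 and C3, and then we are back at C7. C7 now has four different neighbours: N5, C3, the ester carbon and the amide nitrogen. C3 keeps its two hydrogens and has O8 and C7 as its other neighbours.

We fix our conventions now. Unless something else is named, an energy here is an electronic energy at B3LYP-D3(BJ)/def2-SVP in the gas phase, and a barrier is counted from the complex of the two partners. By bond order is meant the Wiberg bond order in the IAO basis, by charge the IAO charge. Along the path we keep our eyes on two pairs, O8 with C3 and N5 with C7. 3% into the stretch of the path in which the bonds change, the electronic energy at B3LYP-D3(BJ)/def2-SVP in the gas phase stands at 15.8 kcal/mol above the complex of the two partners; O8-C3 is 2.33 Å long (bond order 0.07), N5-C7 is 2.51 Å long (0.04).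

Where does the transition state lie? The transition state lies at 46% of the stretch of the path in which the bonds change, and judged by how far the bond changes have come, the transition state is central. How high does the path climb there? In the calculation the climb comes out as a barrier in electronic energy above the complex of the two partners at B3LYP-D3(BJ)/def2-SVP in the gas phase that comes to 31.4 kcal/mol. Beside it stands a barrier in electronic energy above the complex of the two partners at ωB97M-V/def2-TZVP//B3LYP-D3(BJ)/def2-SVP in the gas phase that comes to 34.6 kcal/mol. The path runs in one stage.

Back to O8 with C3 and N5 with C7. 100% into the stretch of the path in which the bonds change, the electronic energy at B3LYP-D3(BJ)/def2-SVP in the gas phase stands at 9.7 kcal/mol above the complex of the two partners; O8-C3 is 1.45 Å long (bond order 0.91), N5-C7 is 1.61 Å long (0.84). The point at 100% of that stretch is not the path's end: its energy stands 3.3 kcal/mol above the minimum at the product end of the path. The calculation gives a reaction energy of 6.4 kcal/mol in electronic energy between the minima at the two ends of the path at B3LYP-D3(BJ)/def2-SVP in the gas phase. This step's reaction energy is better taken from ωB97M-V/def2-TZVP, which on the same geometries gives -1.2 kcal/mol.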